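The reactant `[CH3:7][N:12]1[CH2:11][C@H:8]1[C:4]#[N:10]` is a three-membered ring of one nitrogen and two carbons. The ring nitrogen N12 carries a methyl group, whose carbon is C7. The ring carbon C8 carries one hydrogen, H8, and a cyano group made of C4 and N10. The other ring carbon, C11, is a methylene group. Four channels are drawn from this one structure. In channel 1, `N#C[C@@H:8]1C[N:12]1[CH3:7]>>N#C[C:8]1=[N+:12]([CH2-:7])C1.[H][H]`, C7-H7 breaks, C8-H8 breaks and H7-H8 forms. In channel 4, `C[N:12]1C[C@H:8]1[C:4]#N>>C[N+:12]1([C:4]#N)C[CH-:8]1`, C8-C4 breaks and N12-C4 forms, which puts the cyano group on the ring nitrogen. In channel 2, `CN1C[C@H:8]1[C:4]#[N:10]>>CN1C[C@H:8]1[N+:10]#[C-:4]`, C8-C4 breaks and C8-N10 forms, which gives the isocyanide. In channel 3, `C[N:12]1[C@H](C#N)[CH2:11]1>>C[NH+:12]1[C@H](C#N)[CH-:11]1`, C11-H11 breaks and N12-H11 forms.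

The forecaster reasoned that channel 2 turns the cyano group about while it stays bound and that the ring is left untouched, and it expected the smallest barrier there. The forecaster argued that a hydrogen is the easiest group to shift, so channel 3 should come second. Moving a whole cyano group onto a quaternised nitrogen was expected to be harder, and the forecaster thought that the carbanion at C8 would lose the support of the cyano group; channel 4 should then be third. The forecaster judged that cleaving two bonds to hydrogen in a five-centre arrangement would be the costliest distortion, so channel 1 should have the largest barrier.

On conventions: unless something else is named, an energy here is an electronic energy at ωB97X-D3/def2-TZVP in the gas phase, and a barrier is counted from the reactant as the data set optimised it. The energies at ωB97X-D3/def2-TZVP are those of the data set of Grambow, Pattanaik and Green; the set checked for each saddle point that the motion of the imaginary mode fits the bonds that change and reports no path followed down from any of them; bond orders, charges and any energy named at B3LYP-D3(BJ)/def2-SVP are ours, on the data set's geometries. As to the ranking of the four barriers, the blind forecast that the barriers would rise in the order channel 2, channel 3, channel 4 and channel 1 holds: in rising order of the barrier in electronic energy at ωB97X-D3/def2-TZVP in the gas phase (above the reactant as the data set optimised it): channel 2, 60.9 kcal/mol; channel 3, 71.1 kcal/mol; channel 4, 82.8 kcal/mol; channel 1, 88.3 kcal/mol.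

The geometries at the saddle points come next, and by bond order is meant the Wiberg bond order in the IAO basis, at B3LYP-D3(BJ)/def2-SVP on the data set's geometries. The optimised structure for channel 1 has H7-H8 at 0.86 Å and C7-H7 at 1.85 Å and C8-H8 at 1.69 Å at the transition state of channel 1. On the two breaking bonds there: at the transition state of channel 1, C7-H7 and C8-H8 are about equally far along, and the transition state of channel 1 is late. Channel 4 shows N12-C4 at 1.39 Å and C8-C4 at 1.88 Å at the transition state of channel 4. For its two bonds, N12-C4 stands at 86% of its change in bond order, and C8-C4 stands at 65% of its change in bond order. At the transition state of channel 4, N12-C4 is further along than C8-C4, and the transition state of channel 4 is late. In channel 2 the calculation finds C8-N10 at 1.86 Å and C8-C4 at 1.71 Å at the transition state of channel 2. There C8-N10 stands at 36% of its change in bond order, and C8-C4 stands at 42% of its change in bond order. The transition state of channel 2 is early. Channel 3 has N12-H11 at 1.13 Å and C11-H11 at 1.41 Å at the transition state of channel 3, and the transition state of channel 3 is late.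

The product sides can be set beside one another as well: in rising order of the reaction energy in electronic energy at ωB97X-D3/def2-TZVP in the gas phase (between the two sides as the data set optimised them): channel 2, 19.7 kcal/mol; channel 3, 52.0 kcal/mol; channel 4, 70.7 kcal/mol; channel 1, 72.4 kcal/mol. No winner is named among these channels: the data set holds further channels from this reactant that are not told here. Between two of the channels told, the barrier in electronic energy at ωB97X-D3/def2-TZVP in the gas phase (above the reactant as the data set optimised it) of channel 3 lies 10.2 kcal/mol above that of channel 2.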